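Here is the reaction on the board: `CC(C)/[CH:2]=[S+:7]/[O-:6].CC[C:3]#[CH:5]>>CC[C:3]1=[CH:5][O:6][S:7][C@H:2]1C(C)C`. Start with the groups, and read them off the drawing. In the left-hand molecule, C2 carries an isopropyl group and one hydrogen, and a double bond joins it to S7. S7 has a formal positive charge, and it holds O6, which has a formal negative charge. In the second molecule, an ethyl group sits on C3, while C5 carries one hydrogen, and a triple bond joins C3 to C5.

What do you find on the right? A five-membered ring with no formal charges. Walk round it and you meet C2, C3, C5, O6 and S7, then C2 again. The isopropyl group is still on C2, the ethyl group is still on C3, and C5 still has its hydrogen.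

Which bonds must change, then? C2-C3 forms, and O6-C5 forms. C2-S7 drops to a single bond. Between C3 and C5 the drawing on the right has a double bond.

The step drawn here, read from left to right, is a 1,3-dipolar cycloaddition of a sulfine (a thiocarbonyl oxide) to an alkyne.

You have two matters to settle on this path: where the transition state lies, and how C2-C3 and O6-C5 relate to each other. One convention for the energies: unless something else is named, an energy here is an electronic energy at B3LYP-D3(BJ)/def2-SVP in the gas phase, and a barrier is counted from the complex of the two partners. Another for the bonds: the bond orders are of Wiberg's kind, in the IAO basis.

Now walk the path from the reactant end, and keep your eye on the pairs C2 and C3, O6 and C5. 3% into the stretch of the path in which the bonds change, the electronic energy at B3LYP-D3(BJ)/def2-SVP in the gas phase stands at 10.9 kcal/mol above the complex of the two partners; C2-C3 is 2.64 Å long (bond order 0.07), O6-C5 is 2.48 Å long (0.07).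

Where does the transition state lie? The transition state lies at 38% of the stretch of the path in which the bonds change, and judged by how far the bond changes have come, the transition state is early. How high does it stand? The calculation gives a barrier of 19.2 kcal/mol in electronic energy above the complex of the two partners at B3LYP-D3(BJ)/def2-SVP in the gas phase, and alongside it a barrier of 26.8 kcal/mol in electronic energy above the complex of the two partners at ωB97M-V/def2-TZVP//B3LYP-D3(BJ)/def2-SVP in the gas phase.

And how do C2-C3 and O6-C5 relate? Along the path C2-C3 and O6-C5 change together.

Look at C2-C3 and O6-C5 once more. 76% into the stretch of the path in which the bonds change, the electronic energy at B3LYP-D3(BJ)/def2-SVP in the gas phase stands at 9.3 kcal/mol below the complex of the two partners; C2-C3 is 1.86 Å long (bond order 0.83), O6-C5 is 1.68 Å long (0.84). At 76% of that stretch the path is not yet at its end: the energy there lies 48.8 kcal/mol above the minimum at the product end of the path. The step comes out with a -58.1 kcal/mol reaction energy in electronic energy between the minima at the two ends of the path at B3LYP-D3(BJ)/def2-SVP in the gas phase. Oxidised sulfur needs a larger basis than def2-SVP. With the geometries unchanged, a better level, ωB97M-V/def2-TZVP, gives this step a reaction energy of -48.1 kcal/mol.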